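How does the step `COC(=O)[c:8]1nc[cH:4][n:1][n:5]1.CS[C:2]#[CH:7]>>COC(=O)[c:8]1nc[cH:4][c:2](SC)[cH:7]1.[N:1]#[N:5]` run, bond by bond, and how high is its barrier?

C8-C7 and C4-C2 have to form, and C8-N5 and N1-C4 have to break; N1 and N5 leave as `[N:1]#[N:5]`. As drawn, from left to right, this step is a Diels-Alder reaction of a triazine or pyridazine with an alkyne in which dinitrogen leaves in the same kinetic step. From the saddle point the path followed at this level leads down to the aromatic ring and dinitrogen and passes the bicyclic adduct's geometry without stopping at a minimum. Partner A is `COC(=O)[c:8]1nc[cH:4][n:1][n:5]1`, which bears N1, C4, N5 and C8, and partner B is `[CH:7]#[C:2]SC`, which bears C2 and C7. The ester group stands on C8 and the methylthio group on C2, while C4 and C7 each carry a hydrogen. The hydrogen-bearing C7 has to reach C8, and the sulfur-bearing C2 has to reach C4.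

By bond order is meant the Wiberg bond order in the IAO basis, by charge the IAO charge, at B3LYP-D3(BJ)/def2-SVP. Do the two new bonds grow in step, with the ester group on one of the reacting carbons and the methylthio group on the other? Along the path C8-C7 and C4-C2 change together, and at the transition state, C8-C7 and C4-C2 are about equally far along.

How long are the four bonds at the saddle point? The optimised structure has 2.14 Å for C8-C7 and 2.20 Å for C4-C2 and 1.39 Å for C8-N5 and 1.38 Å for N1-C4 at the transition state. The two ring bonds of partner A start from a C8-N5 distance of 1.33 Å at the reactant end of the path and an N1-C4 distance of 1.33 Å.

How far has each bond come in its bond order? For the new bonds, C8-C7 has covered 25% of the way to its product bond order at the transition state, and C4-C2 has covered 24% of the way to its product bond order. For the ring bonds, C8-N5 has covered 16% of the way to its product bond order, and N1-C4 has covered 15% of the way to its product bond order.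

How are making and breaking arranged along the path? The path runs in two stages through a single transition state, with no minimum between them. Along the path C8-N5 lags behind C8-C7, and along the path C4-C2 changes before N1-C4.

Where does the saddle point lie between the two ends? The four forming and breaking bonds have made 20% of their change in bond order on average at the transition state, and this is an early transition state.

Which direction of electron flow do the frontier orbitals offer? The gap from the HOMO of partner B to the LUMO of partner A at B3LYP-D3(BJ)/def2-SVP, 3.7 eV, is smaller than the gap from the HOMO of partner A to the LUMO of partner B at B3LYP-D3(BJ)/def2-SVP, 6.6 eV. Partner B starts with C2 with a charge of -0.22 e at the reactant end of the path and reaches the saddle point with C2 with a charge of -0.17 e at the transition state.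

The setting, unless another is named: free energy (low modes after Grimme, 1 M), ωB97M-V/def2-TZVP//B3LYP-D3(BJ)/def2-SVP, the gas phase, with a barrier measured from the separated molecules. What does it cost to bend each partner into shape, and what do the bent partners pay back? In the calculation, the 23.2 kcal/mol of electronic energy to distort partner A, the 10.9 kcal/mol of electronic energy to distort partner B and the electronic interaction energy of -18.1 kcal/mol between them add up to the barrier of 16.0 kcal/mol in electronic energy above the separated molecules at B3LYP-D3(BJ)/def2-SVP in the gas phase.

How high is the barrier on the free-energy scale? The calculation gives a 32.0 kcal/mol barrier at ωB97M-V/def2-TZVP//B3LYP-D3(BJ)/def2-SVP in the gas phase, in free energy (low modes after Grimme, 1 M), above the separated molecules.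

Where does the step end? Its two products, the substituted ring and dinitrogen, lie at a -103.4 kcal/mol reaction energy at ωB97M-V/def2-TZVP//B3LYP-D3(BJ)/def2-SVP in the gas phase, in free energy (low modes after Grimme, 1 M), between the separate, relaxed molecules of the two sides.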